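`CCC[C@@H:4](C)[C:1](=O)[N:9]=[N+:6]=[N-:8]>>CCC[C@@H:4](C)[N:9]=[C:1]=O.[N:6]#[N:8]`

`COC[C@H:4](C)[C:1](=O)[N:9]=[N+:6]=[N-:8]>>COC[C@H:4](C)[N:9]=[C:1]=O.[N:6]#[N:8]`

The pair shown is made of two reactions of a single class: each time, from left to right as drawn, a Curtius rearrangement.

Both the propyl member and the methoxymethyl member carry the same reacting end. On the left-hand side stands one molecule, an acyl azide: C4 is bonded to the carbonyl carbon C1, and C1 to the nitrogen chain N9, N6, N8. On the right-hand side stand two molecules, an isocyanate and dinitrogen. The isocyanate has C4 on N9, with N9 bonded to C1 and C1 still bearing its oxygen; dinitrogen is N6 and N8 alone. The right-hand side has a new bond, C4-N9, which the left-hand side lacks. Two bonds are gone: C4-C1 breaks and N9-N6 breaks. C1-N9 rises to a double bond, and N6-N8, drawn double on the left-hand side, is a triple bond on the right-hand side.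

The one group that is changed is the chain on C4: a propyl group in the propyl member, a methoxymethyl group in the methoxymethyl member. The group sits directly on C4 on each side of both reactions, and C4 is itself an atom whose bonds change: on the left-hand side it is a neighbour of C1, and on the right-hand side of N9. Along that chain, the atom in the middle is a carbon in the propyl group and an oxygen in the methoxymethyl group.

In the solvent model no structure is relaxed again: reactants and products stand as optimised in the gas phase; the reaction energies compared are electronic ones, from the single level B3LYP-D3(BJ)/def2-SVP; both reaction energies are defined alike: the difference between the separate, relaxed molecules of the two sides, with the left-hand side subtracted; two reaction energies within 1.0 kcal/mol of each other are too close to call; otherwise the more negative one is named as the lower.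

Taken in the gas phase, the reaction energy is -45.0 kcal/mol in the propyl member's case and -46.1 kcal/mol in the methoxymethyl member's: the methoxymethyl member is lower in reaction energy by 1.1 kcal/mol.

In a conductor-like polarizable continuum model of toluene the reaction energy of the propyl member is -44.9 kcal/mol and that of the methoxymethyl member -46.0 kcal/mol, so that the methoxymethyl member lies 1.1 kcal/mol lower.

Run the methoxymethyl member's reaction forwards and the propyl member's backwards, on paper: the energy of that exchange is the methoxymethyl member's reaction energy less the propyl member's.

From the gas phase to the conductor-like model of toluene, +0.1 kcal/mol is the shift of the propyl member's reaction energy and +0.1 kcal/mol that of the methoxymethyl member's: the difference stays at -1.1 kcal/mol, the same to the tenth.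

From 203 reactions of this class 297 pairs were formed and counted: this change of medium shifts a reaction energy by 0.3 kcal/mol and the difference within a pair by 0.2 kcal/mol, median sizes; in eight pairs out of ten the difference changes by at most 0.5 kcal/mol; a lower member can be named in the gas phase in 148 pairs: in the conductor-like model of toluene the same member is lower in 139, the other in none, and the call is too close in 9; this pair was itself counted for the class.

On a further pair from this class, take the difference in the conductor-like model of toluene to be its value in the gas phase: within 0.5 kcal/mol of that value eight times out of ten; the lower member stays the lower in 139 of 148 pairs that can be ranked; for a single reaction energy the median shift is 0.3 kcal/mol: above a difference's 0.2 kcal/mol, yet under twice that; the counts compare one setting with the other and give no verdict on the continuum model.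

In this pair the difference is the same to the tenth at both settings, within the rule's 0.5 kcal/mol; in the gas phase as in the conductor-like model of toluene, the lower reaction energy belongs to the methoxymethyl member.

How often such an estimate holds was counted on some computed cases of the class; for further cases it may hold less often.

The gas-phase reaction energies are better taken from ωB97M-V/def2-TZVP, which on the same geometries gives -53.8 kcal/mol for the propyl member and -55.1 kcal/mol for the methoxymethyl member.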